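Question: in the rearrangement `CC[c:9]1[cH:6][cH:2][c:8]([O:7][CH2:4][CH:12]=[CH2:5])[cH:13][cH:3]1>>CC[C:9]1=[CH:6][C@H:2]([CH2:5][CH:12]=[CH2:4])[C:8](=[O:7])[CH:13]=[CH:3]1`, which has come furthest at the transition state, the bond between the ether oxygen and the allyl methylene carbon or the new bond between the terminal alkene carbon and the ring carbon next to the ether carbon?

Answer: the reactant is an allyl aryl ether with an ethyl group opposite the oxygen; the product is a cyclohexadienone that holds the allyl group on a ring carbon beside the carbonyl group. C2-C5 forms and O7-C4 breaks, through a chair transition state.

In the order reactant end of the path, transition state, product end, the bonds that change have these Wiberg orders (IAO basis, at B3LYP-D3(BJ)/def2-SVP): C2-C5 0.00, 0.37, 0.94; O7-C4 0.95, 0.29, 0.01; C8-O7 1.05, 1.45, 1.79; C4-C12 1.02, 1.52, 1.96; C2-C8 1.35, 1.17, 0.96; C12-C5 1.97, 1.42, 1.04; C2-C6 1.47, 1.26, 1.03; C8-C13 1.38, 1.18, 1.07; C6-C9 1.38, 1.55, 1.77; C9-C3 1.42, 1.24, 1.11; C3-C13 1.42, 1.61, 1.75.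

O7-C4 is the bond from the ether oxygen to the allyl methylene group, and C2-C5 joins the ring to the former alkene terminus. In the calculation, among the bonds that form or break the one furthest along at the transition state is O7-C4, which breaks, at 70% of its change in bond order; the one least far along is C2-C5, which forms, at 39%. Over the bonds that form or break (C2-C5 and O7-C4), and not over those that only change their order, the synchronicity at the transition state comes to 0.72; at 1 all of them would have gone through the same share of their change in bond order.

Atom by atom, the IAO charge, at B3LYP-D3(BJ)/def2-SVP, in e at the reactant end of the path, the transition state, the product end: C2 -0.17, -0.15, -0.15; C8 0.20, 0.27, 0.35; O7 -0.33, -0.45, -0.42; C4 -0.04, -0.15, -0.29; C12 -0.13, -0.16, -0.11; C5 -0.29, -0.21, -0.22; C6 -0.14, -0.15, -0.12; C9 -0.01, 0.00, -0.01; C3 -0.14, -0.14, -0.11; C13 -0.20, -0.18, -0.19.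

O7 is the ether oxygen of the reactant and the carbonyl oxygen of the product; C4 is the methylene carbon attached to it in the reactant and the alkene terminus of the product. By the computed charges, the two largest shifts toward negative charge among the labelled atoms on the way to the transition state are O7's and C4's: 0.12 e and 0.11 e. By the transition state about half of the shift in charge on the labelled atoms has taken place. The Wiberg orders of an atom's own changing bonds, summed at the reactant end of the path, then at the transition state, then at the product end: O7 (O7-C4 and C8-O7): 2.00, 1.74, 1.80, with a value at the transition state that is neither its lowest nor its highest by as much as 0.10; C4 (O7-C4 and C4-C12): 1.97, 1.81, 1.97, with its lowest value at the transition state.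

For the passage of the allyl group from oxygen to the ring carbon the computation yields a barrier of 40.1 kcal/mol in electronic energy above the reactant at its lowest located minimum at ωB97M-V/def2-TZVP//B3LYP-D3(BJ)/def2-SVP in the gas phase.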